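The forecaster thought first of what the product would cost to build. The reaction is drawn as `C=[C:7]=[C:8](O)/[N:1]=[CH:5]\C>>C=[C:7]1[N:1]2[C:8]1(O)[CH:5]2C`. In the reactant, C8 carries the hydroxyl group and is double-bonded to C7, and C7 is double-bonded in turn to the methylene carbon. N1 stands on C8 by a single bond and is double-bonded to C5, which bears the methyl group. The product is drawn with two fused three-membered rings, an exocyclic methylene group and the hydroxyl group on a ring carbon shared by both rings. Two bonds must form, C8-C5 and N1-C7. Both reach across the chain: C5 lies two bonds from C8 through N1, and C7 lies two bonds from N1 through C8. C8-C7 drops to a single bond and C5-N1 drops to a single bond.

The forecaster reasoned that these two fused small rings would be very costly to close. It argued that the hydroxyl group on C8 might help push C8 toward C5 but could not repay that cost. From that cost the forecaster inferred its figure for the barrier. The forecaster assumed that the reaction would be strongly endothermic. It reasoned that the cost would build steadily as both new bonds shortened, so the transition state should resemble the product and be late. The forecaster pictured a frame already close to the finished bicycle at that point. The forecaster expected both forming bonds to be short by then. It expected C8-C5 to be the longer of the two at the transition state. The forecaster thought that nitrogen would close onto the exposed C7 more easily, and that C8-C5 would have to join two carbons.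

The energies come first. For what follows, energies are given in electronic energy at ωB97M-V/def2-TZVP//B3LYP-D3(BJ)/def2-SVP in the gas phase, unless something else is named, and a barrier is counted from the minimum at the reactant end of the path. The two ends of the path are separated by a reaction energy of 9.8 kcal/mol in electronic energy between the minima at the two ends of the path at ωB97M-V/def2-TZVP//B3LYP-D3(BJ)/def2-SVP in the gas phase. The climb itself comes out as a barrier of 57.1 kcal/mol in electronic energy above the minimum at the reactant end of the path at ωB97M-V/def2-TZVP//B3LYP-D3(BJ)/def2-SVP in the gas phase. The blind forecast of 60.0 kcal/mol for the barrier in electronic energy above the minimum at the reactant end of the path at ωB97M-V/def2-TZVP//B3LYP-D3(BJ)/def2-SVP in the gas phase was 2.9 kcal/mol too high.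

The path has a saddle point with a single imaginary frequency of 365i cm-1, and the path runs in one stage. Its structure has a C8-C5 distance of 1.60 Å at the transition state, on the way to a C8-C5 distance of 1.47 Å at the product end of the path. The blind forecast of 1.95 Å for C8-C5 at the transition state was 0.35 Å too long. The nitrogen closure stands at an N1-C7 distance of 2.23 Å, paired with an N1-C7 distance of 1.41 Å at the product end of the path. The blind forecast of 1.85 Å for N1-C7 at the transition state was 0.38 Å too short. The guess that C8-C5 would be the longer of the two at the transition state does not hold: it is the shorter.

Bond orders and charges come next. Here the charges are IAO charges and the bond orders are of Wiberg's kind, in the IAO basis, at B3LYP-D3(BJ)/def2-SVP. Of the forming bonds, the saddle point shows C8-C5 with a bond order of 0.69 at the transition state and N1-C7 with a bond order of 0.42. The remaining bonds of the reacting frame appear as C8-C7 with a bond order of 1.31, C8-N1 with a bond order of 0.88 and C5-N1 with a bond order of 1.18. In the charges, the nitrogen shows -0.27 e on N1 at the reactant end of the path beside -0.43 e on N1 at the transition state. C7 shows -0.01 e on C7 at the reactant end of the path beside 0.11 e on C7 at the transition state. C8 shows 0.23 e on C8 at the reactant end of the path beside 0.26 e on C8 at the transition state. C5 shows 0.04 e on C5 at the reactant end of the path beside 0.04 e on C5 at the transition state.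

C8-C5 has covered 70% of the way to its product bond order, and N1-C7 has covered 39% of the way to its product bond order. The two forming bonds have made 54% of their change in bond order on average. In the motion across the saddle point, C8-C5 makes up 54% of the stretching of the two forming bonds in the imaginary mode, and N1-C7 makes up 46% of the stretching of the two forming bonds in the imaginary mode. Along the path N1-C7 lags behind C8-C5. On the position of the saddle point along the path, the blind forecast that the transition state would be late does not hold: the saddle point is central.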